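The azide `C=C[N:1]=[N+:6]=[N-:2]` carries a vinyl group on N1, the nitrogen at one end of its chain of three nitrogens; N6 stands in the middle, and N2 at the other end is unsubstituted. The alkyne `[CH:9]#[C:7]CF` is terminal: C9 bears a hydrogen and C7 a fluoromethyl group. The reaction as drawn is `C=C[N:1]=[N+:6]=[N-:2].FC[C:7]#[CH:9]>>C=C[n:1]1[n:6][n:2][c:7](CF)[cH:9]1`. The step drawn here, read from left to right, is a 1,3-dipolar cycloaddition of an azide to an alkyne. Two bonds form: N1-C9 joins the vinyl-bearing nitrogen to the hydrogen-bearing carbon, and N2-C7 joins the unsubstituted nitrogen to the carbon with the fluoromethyl group. The product is a five-membered triazole ring of N1, N6, N2, C7 and C9, in which C9 separates the two substituents. C9-C7, a triple bond in the alkyne, is a ring bond in the product. The formal positive charge on N6 and the formal negative charge on N2 are absent from the product. Barriers are heights above the separated molecules; every structure stays as optimised in the gas phase; a solvent model changes the energy alone; the level is B3LYP-D3(BJ)/def2-SVP throughout, and the kind of energy is electronic. This step's barrier stands at 12.2 kcal/mol in the gas phase and at 13.3 kcal/mol in a conductor-like polarizable continuum model of toluene, a shift of +1.1 kcal/mol with the change of medium. Looking at all 486 counted steps of this class, eight of ten shifts lie from +0.6 kcal/mol to +1.7 kcal/mol, around a median of +1.1 kcal/mol; this step, itself counted, lies within that span. As for a further step of this class, add 1.1 kcal/mol to its barrier in the gas phase to estimate the one in the conductor-like model of toluene; that estimate has a margin of 0.6 kcal/mol, the farthest that the span runs from its median; the margin takes up the spread of the shift: how near a continuum model comes to a real solvent is another matter; with 0.6 kcal/mol of margin on 1.1 kcal/mol, eight cases of ten share the sign of the shift, while its size runs from +0.6 kcal/mol to +1.7 kcal/mol. For the step at hand, 12.2 kcal/mol plus 1.1 kcal/mol gives 13.3 kcal/mol, the very value computed in the conductor-like model of toluene, to the tenth; had nothing been added, 1.1 kcal/mol would lie between the two.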